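`FC(F)(F)/[CH:2]=[CH:7]/[CH2:9][Si:8](F)(F)F`

Si8-C2 forms and Si8-C9 breaks, as the labels on the two sides show: `FC(F)(F)/[CH:2]=[CH:7]/[CH2:9][Si:8](F)(F)F>>FC(F)(F)[C@@H:2]([CH:7]=[CH2:9])[Si:8](F)(F)F`. As drawn, from left to right, this step is a 1,3-silyl shift of an allylsilane.

What is the reactant? Its backbone is a chain of three labelled carbons, C2, C7 and C9, with the double bond between C2 and C7. C2 carries a trifluoromethyl group and one hydrogen. C7 carries one hydrogen and links the two ends of the chain. C9 is a methylene carbon, and it holds the trifluorosilyl group, whose silicon is Si8 with its three fluorines. Across the double bond, the trifluoromethyl group and C9 are drawn trans.

What is the product? It has the same atoms in a new arrangement. Si8 now sits on C2, and C9 has become the methylene end of a vinyl group. C2 now carries four different groups: the hydrogen, the trifluoromethyl group, the trifluorosilyl group and the vinyl group. That makes C2 a stereocentre, and the product is drawn with one configuration there.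

Which bonds change, and how? Si8-C2 forms and Si8-C9 breaks, so one bond to silicon is exchanged for another. The carbon chain responds at the same time: C7-C2 drops to a single bond and C9-C7 rises to a double bond. On neither side is Si8 bonded to C7. The three fluorines stay on Si8 throughout, and the trifluoromethyl group stays on C2.

What stands at the reacting atoms? Si8 bears three fluorines on both sides of the arrow. The two carbons that exchange the silicon are unlike as drawn: C2 has the trifluoromethyl group beside its one hydrogen, whereas C9 has two hydrogens and no other substituent. C7, the middle atom, has one hydrogen.

How far have the two bonds come at the saddle point, and where does this step stand among its like? A path was followed from the saddle point down to both ends.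

A bond's progress is the share made of its change in Wiberg bond order from end to end of the path; the energies, electronic, in the gas phase, at B3LYP-D3(BJ)/def2-SVP, count from the minimum at the reactant end of the path. 46.4 kcal/mol is the barrier, +2.4 kcal/mol the reaction energy. The saddle point has Si8-C2 at 2.17 Å (bond order 0.35) and Si8-C9 at 2.19 Å (bond order 0.34).

The 151 steps of its class, computed alike, have a median of 51% for how far the two forming and breaking bonds have come at the saddle point, and eight of ten lie between 49% and 53%; here it is 52% on the mean: this step lies at the upper edge of that span, within a point of its end. These steps split at their median reaction energy, +4.1 kcal/mol: the less uphill half has its saddle points at a median of 51%, the other half at 52%: within a point of each other: in this class the two halves do not part; this step is of the less uphill half. Three classes, computed alike and ordered by their median reaction energies, each with that median and, behind it, the median of how far the bonds have come at its saddle points: a 1,3-dipolar cycloaddition of a nitrile imine to a nitrile, 51 steps: -78.8 kcal/mol, 17%; a 1,3-dipolar cycloaddition of an azimine to an alkene, 212 steps: -29.1 kcal/mol, 38%; this step's class, 151 steps: +4.1 kcal/mol, 51%. Of every 100 steps of this step's class 0 have the bond in Si8-C2's place further along at the saddle point, 98 the one in Si8-C9's place, and in 2 the two are level or no call can be made; in this step Si8-C9 is the further along. On a next step of this step's class allow for 2 points to either side of the class's median: eight of ten or more of its steps lie within that.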